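In `Clc1cccc([N:4]=[N+:6]=[N-:1])c1.C/[CH:2]=[CH:9]/C=O>>C[C@H:2]1[N:4](c2cccc(Cl)c2)[N:6]=[N:1][C@@H:9]1C=O` two bonds have to be made: N4-C2 and N1-C9. C2-C9 drops to a single bond, and N4-N6 drops to a single bond as well. N4, which bears the chlorinated aryl ring, joins C2, which bears the methyl group. N1, the terminal nitrogen of the azide, joins C9, which bears the aldehyde group. The product is a ring of five atoms: C2, N4, N6, N1 and C9.

The step drawn here, read from left to right, is a 1,3-dipolar cycloaddition of an azide to an alkene.

Where was the saddle point of this step located? The saddle point and the minima on both sides were optimised at B3LYP-D3(BJ)/def2-SVP. At the saddle point the reacting atoms form a ring of five atoms, and the carbonyl group on C9 is s-cis.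

How high is that saddle point, and what number does each other level give on these structures? The setting, unless another is named: electronic energy, B3LYP-D3(BJ)/def2-SVP, the gas phase, with a barrier measured from the separated molecules. The calculation arrives at a barrier of 12.0 kcal/mol above the separated molecules, in electronic energy at B3LYP-D3(BJ)/def2-SVP in the gas phase. A first single point on these structures yields a barrier of 17.8 kcal/mol above the separated molecules, in electronic energy at M06-2X/6-311+G(d,p)//B3LYP-D3(BJ)/def2-SVP in the gas phase. A second single point, with the same functional and a different basis set, brings a barrier of 21.3 kcal/mol above the separated molecules, in electronic energy at M06-2X/def2-TZVP//B3LYP-D3(BJ)/def2-SVP in the gas phase. A third, with another functional on that basis set, comes to a barrier of 20.5 kcal/mol above the separated molecules, in electronic energy at ωB97X-D/def2-TZVP//B3LYP-D3(BJ)/def2-SVP in the gas phase.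

What do the two ends of the path give at each level? The geometry's own level yields a -23.7 kcal/mol reaction energy between the separate, relaxed molecules of the two sides, in electronic energy at B3LYP-D3(BJ)/def2-SVP in the gas phase. The first single point brings a -27.2 kcal/mol reaction energy between the separate, relaxed molecules of the two sides, in electronic energy at M06-2X/6-311+G(d,p)//B3LYP-D3(BJ)/def2-SVP in the gas phase. The second comes to a -23.3 kcal/mol reaction energy between the separate, relaxed molecules of the two sides, in electronic energy at M06-2X/def2-TZVP//B3LYP-D3(BJ)/def2-SVP in the gas phase. The third ends at a -24.0 kcal/mol reaction energy between the separate, relaxed molecules of the two sides, in electronic energy at ωB97X-D/def2-TZVP//B3LYP-D3(BJ)/def2-SVP in the gas phase.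

How far does each barrier stand from the one at the geometry's own level? For the first single point, going from B3LYP-D3(BJ)/def2-SVP to M06-2X/6-311+G(d,p)//B3LYP-D3(BJ)/def2-SVP, in electronic energy in the gas phase, raises the barrier, counted from the separated molecules, by 5.8 kcal/mol. For the second, going from B3LYP-D3(BJ)/def2-SVP to M06-2X/def2-TZVP//B3LYP-D3(BJ)/def2-SVP, in electronic energy in the gas phase, raises the barrier, counted from the separated molecules, by 9.3 kcal/mol. For the third, going from B3LYP-D3(BJ)/def2-SVP to ωB97X-D/def2-TZVP//B3LYP-D3(BJ)/def2-SVP, in electronic energy in the gas phase, raises the barrier, counted from the separated molecules, by 8.5 kcal/mol.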